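The forecaster saw the structures, the bonds that change, the level and the medium, and it saw no number of the calculation. The drawing before it was this: `C/[CH:3]=[O+:9]/[O-:4].O=C[C:5](F)=[CH2:8]>>C[C@H:3]1[O:9][O:4][C@:5](F)(C=O)[CH2:8]1`. The step drawn here, read from left to right, is a 1,3-dipolar cycloaddition of a carbonyl oxide to an alkene. Partner A is `C/[CH:3]=[O+:9]/[O-:4]`, which bears C3, O4 and O9, and partner B is `[CH2:8]=[C:5](F)C=O`, which bears C5 and C8.

What can anyone read off the drawing? C3 carries a methyl group and one hydrogen, and it is double-bonded to O9, the middle atom of the dipole, which bears the positive formal charge. O4 is the terminal oxygen and bears the negative formal charge. In partner B, C5 bears the fluorine and the formyl group, and C8 is the methylene end of the double bond. C3-C8 and O4-C5 are the two bonds that form. C3-O9 and C8-C5 are drawn double on the left, and each drops to a single bond. The product holds a five-membered ring with two oxygen atoms side by side. The methyl group stays on its carbon, and the fluorine and the formyl group share one ring carbon.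

How easily should these two partners meet? The forecaster reasoned that partner A was a highly reactive dipole. It thought the pairing of the ends mismatched, with a nucleophilic O4 going to C5 and an electrophilic C3 going to C8, the electrophilic end of partner B. That mismatch was expected to raise the barrier.

Where on the path should the transition state lie? The forecaster concluded that a dipole this reactive and a strongly exothermic step would place it early. Both forming bonds were expected to be still long there. O4-C5 was expected to be the shorter of the two.

The calculation locates a saddle point with a single imaginary frequency of 229i cm-1, and the path has a single stage.

How long are the two new bonds at that point? The optimised structure has C3-C8 measuring 2.34 Å at the transition state. The forecast of 2.30 Å for C3-C8 is 0.04 Å shorter than the calculated value and counts as a hit. Its partner in the closing ring comes with O4-C5 measuring 2.40 Å. The forecast of 2.10 Å for O4-C5 is 0.30 Å shorter than the calculated value. The forecast that O4-C5 would be the shorter of the two forming bonds does not hold. For comparison, the finished ring has C3-C8 measuring 1.53 Å at the product end of the path and O4-C5 measuring 1.39 Å.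

What does the step release, and how high is the pass? Energies come next, and energies are given in electronic energy at ωB97M-V/def2-TZVP//B3LYP-D3(BJ)/def2-SVP in the gas phase, unless something else is named, and a barrier is counted from the separated molecules. For the step as a whole, the calculation has a reaction energy of -72.0 kcal/mol in electronic energy between the separate, relaxed molecules of the two sides at ωB97M-V/def2-TZVP//B3LYP-D3(BJ)/def2-SVP in the gas phase. The saddle point has two figures, one for each starting point. The first is a barrier in electronic energy above the complex of the two partners at ωB97M-V/def2-TZVP//B3LYP-D3(BJ)/def2-SVP in the gas phase that comes to 3.5 kcal/mol. The second is a barrier in electronic energy above the separated molecules at ωB97M-V/def2-TZVP//B3LYP-D3(BJ)/def2-SVP in the gas phase that comes to -5.7 kcal/mol. The blind forecast of 11.0 kcal/mol for the barrier in electronic energy above the separated molecules at ωB97M-V/def2-TZVP//B3LYP-D3(BJ)/def2-SVP in the gas phase lies 16.7 kcal/mol over the calculated value. Counted from the separated molecules this barrier is negative: the two first bind to a complex 9.2 kcal/mol below them, and the saddle point still lies below where they started.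

Which pair of frontier orbitals stands closer across the two partners? The gap from the HOMO of partner A to the LUMO of partner B at B3LYP-D3(BJ)/def2-SVP, 3.9 eV, is smaller than the gap from the HOMO of partner B to the LUMO of partner A at B3LYP-D3(BJ)/def2-SVP, 5.6 eV.

How far have the bonds come at the saddle point? By bond order is meant the Wiberg bond order in the IAO basis, by charge the IAO charge, at B3LYP-D3(BJ)/def2-SVP. The two bonds in the making stand at a C3-C8 bond order of 0.25 at the transition state and an O4-C5 bond order of 0.15. The two bonds drawn double on the left stand at a C3-O9 bond order of 1.39 and a C8-C5 bond order of 1.59. C3-C8 makes up 76% of the stretching of the two forming bonds in the imaginary mode, and O4-C5 makes up 24% of the stretching of the two forming bonds in the imaginary mode. C3-C8 has covered 22% of the way to its product bond order at the transition state, and O4-C5 has covered 13% of the way to its product bond order. The two forming bonds have made 17% of their change in bond order on average. The blind forecast that the transition state would be early holds: this is an early transition state.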